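The reactant is an open chain: an imine carbon bearing hydrogen, a methylene group, and an enol whose hydroxyl-bearing carbon is doubly bonded to a carbon with two methyl groups. The product carries the imine group on that dimethyl carbon and has a terminal methylene in the enol. The labelled reaction is `[H]/N=[CH:3]\[CH2:6][C:1](O)=[C:9](C)C>>[H]/N=[CH:3]\[C:9](C)(C)[C:1](O)=[CH2:6]`. C9-C3 forms and C6-C3 breaks, and the reacting atoms make a ring of four atoms at the transition state.

The IAO charges on the labelled atoms, at B3LYP-D3(BJ)/def2-SVP, in e, each at the reactant end of the path, at the transition state and at the product end: C3 0.05, 0.10, 0.05; C6 -0.29, -0.45, -0.41; C1 0.17, 0.29, 0.22; C9 -0.03, -0.06, 0.01. C6 is the methylene carbon that joins the imine carbon to the enol carbon in the reactant and ends as the terminal alkene carbon of the product; among the labelled atoms C6 has become more negative by 0.16 e on the way to the transition state, more than any other. C1 is the enol carbon that bears the hydroxyl group and stands between C6 and C9 on both sides of the reaction; on the way to the transition state C1 has become more positive by 0.12 e: the largest such shift among the labelled atoms. Taken together, the labelled atoms bear more charge, whatever its sign, at the transition state than at either end of the path.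

Again reactant end, transition state, product end of the path: the Wiberg orders (IAO basis, at B3LYP-D3(BJ)/def2-SVP) of the bonds that change: C9-C3 0.02, 0.37, 0.95; C6-C3 0.99, 0.41, 0.02; C6-C1 1.00, 1.22, 1.83; C1-C9 1.75, 1.21, 0.96. The imine carbon C3 is the migrating end: it is attached to the methylene carbon in the reactant and to the dimethyl carbon C9 in the product. In the calculation, among the bonds that form or break the one furthest along at the transition state is C6-C3, which breaks, at 60% of its change in bond order; the one least far along is C9-C3, which forms, at 38%. The Wiberg orders of an atom's own changing bonds, summed at the reactant end of the path, then at the transition state, then at the product end: C6 (C6-C3 and C6-C1): 1.99, 1.63, 1.85, with its lowest value at the transition state; C1 (C6-C1 and C1-C9): 2.75, 2.43, 2.79, with its lowest value at the transition state. For this passage of the imine group across the enol carbon the calculation gives a 72.5 kcal/mol barrier in electronic energy above the minimum at the reactant end of the path at ωB97M-V/def2-TZVP//B3LYP-D3(BJ)/def2-SVP in the gas phase.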